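Here is the step as drawn: `c1c(cccc1)/C=N/NC(=O)c1sc[c:5]([CH:7](C)C)n1.c1c2C(=O)[N:3]([O:4])C(c2ccc1)=O>>c1(ccccc1)/C=N/NC(=O)c1n[c:5](cs1)[C:7](C)C.C1([N:3]([OH:4])C(c2c1cccc2)=O)=O`. On the left stands the substrate, with an isopropyl group on C5 of a five-membered ring that holds sulfur and nitrogen. C7 is the isopropyl carbon, and it carries H7 and two methyl groups. Beside it stands the phthalimide oxyl, with O4 on N3, the nitrogen of an imide ring that has two carbonyl groups. On the right the former H7 sits on O4, and C7 is left as the radical carbon. C7-H7 breaks and H7-O4 forms.

The reaction is a hydrogen atom transfer to the phthalimide N-oxyl radical.

The forecaster had the drawings, the bonds that change, the method and what was asked, and no number. The forecaster reasoned that the breaking bond should be weakened, because the tertiary radical on C7 would be stabilised by the two methyl groups and by the ring. It expected the new bond to oxygen to be fairly strong, with the two carbonyl groups making the oxyl a reactive abstractor. The forecaster reasoned that a small driving force should give a nearly symmetric transition state, with H7 slightly closer to oxygen than to carbon. The forecaster judged that the stabilisation of the radical would be only partly available at the transition state, because the breaking bond would have to line up with the ring. It also reasoned that the two partners might lose some of their attraction on reaching the transition state. The forecaster concluded that the barrier should reflect both the weakened bond and these costs.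

For the energies, counting starts at the partners' complex, with gas-phase electronic energy. The source of the geometries and energies is OrbMol v2, which is a neural network potential. The potential imitates ωB97M-V with def2-TZVPD. Electronic energies were corrected by a small network trained on like steps at the potential's target DFT level.

How high is the step? The computation gives a barrier that comes to 19.5 kcal/mol. The blind guess of 14.0 kcal/mol for the barrier proved 5.5 kcal/mol too low. The barrier starts from a single conformer and arrangement of the partners, and a lower one may exist.

Now the geometry around the reacting atoms. The oxyl side shows N3-O4 measuring 1.25 Å at the reactant end, an N3-O4 distance of 1.32 Å in the transition state and an N3-O4 distance of 1.36 Å at the product end. On the substrate side, the link between the isopropyl carbon and the ring comes out as a C7-C5 distance of 1.50 Å at the reactant end, a C7-C5 distance of 1.47 Å at the transition state and a C7-C5 distance of 1.41 Å at the end of the path.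

The transferring hydrogen comes next. On the carbon side, the optimised structures have C7-H7 of length 1.09 Å at the path's start and a C7-H7 distance of 1.29 Å at the saddle. The forecast of 1.31 Å for C7-H7 ended up 0.02 Å too long. For the contact to oxygen, the calculation returns H7-O4 at 0.98 Å at the product end and an H7-O4 distance of 1.25 Å at the transition state. The forecast of 1.20 Å for H7-O4 was 0.05 Å too short. The electronic energies contain no zero-point energy, and a hydrogen moves in this step.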